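Question: how high is the barrier of this step, and how does the number read at each of three levels of theory on the same optimised structures?

In `CC[C:1]#[C:7][CH2:5][B:8]1OCCO1.FC(F)(F)[CH:6]=[O:4]>>CC[C:1](=[C:7]=[CH2:5])[C@@H:6](C(F)(F)F)[O:4][B:8]1OCCO1`, two bonds have to be made, C1-C6 and B8-O4, and one has to be broken, C5-B8. The boron atom moves from the methylene carbon C5 to the carbonyl oxygen O4, and the carbonyl carbon C6 joins C1, the alkyne carbon that bears the ethyl group. The other bonds of the chain adjust as drawn: C1-C7 goes from triple to double, C7-C5 rises to a double bond, and O4-C6 drops to a single bond. C6 keeps its trifluoromethyl group and its hydrogen, and B8 keeps its five-membered ring with two oxygens.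

As drawn, from left to right, this step is a propargylboration of an aldehyde, in which the far end of the triple bond takes the carbonyl carbon over a ring of six.

At the saddle point the reacting atoms C1, C7, C5, B8, O4 and C6 form a ring of six atoms. This saddle point and the minima on both sides were optimised at B3LYP-D3(BJ)/def2-SVP in the gas phase. How high does the saddle point stand above the separated molecules? How high above the complex of the two partners? And what do two further levels give on those same structures, for the barrier and for the reaction energy?

Energies are given in electronic energy at B3LYP-D3(BJ)/def2-SVP in the gas phase and a barrier is counted from the separated molecules, unless something else is named. The step comes with a barrier of 0.8 kcal/mol at B3LYP-D3(BJ)/def2-SVP in the gas phase, in electronic energy, above the separated molecules. The two partners also meet in a complex on the way to the saddle point, and from there the step has a barrier of 12.9 kcal/mol at B3LYP-D3(BJ)/def2-SVP in the gas phase, in electronic energy, above the complex of the two partners. Counted from the complex of the two partners the barrier in electronic energy at B3LYP-D3(BJ)/def2-SVP in the gas phase is 12.1 kcal/mol higher than counted from the separated molecules. Keep basis-set superposition in mind: with a double-zeta basis, partners that sit close use each other's basis functions, so the complex and the saddle point both come out a few kcal/mol too low relative to the separated molecules. From one side of the arrow to the other, the calculation finds a -53.7 kcal/mol reaction energy at B3LYP-D3(BJ)/def2-SVP in the gas phase, in electronic energy, between the separate, relaxed molecules of the two sides.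

Now the same structures go to single points, one level after the other. The first of them yields a barrier of 7.6 kcal/mol at ωB97M-V/def2-TZVP//B3LYP-D3(BJ)/def2-SVP in the gas phase, in electronic energy, above the separated molecules. Going from B3LYP-D3(BJ)/def2-SVP to ωB97M-V/def2-TZVP//B3LYP-D3(BJ)/def2-SVP, in electronic energy in the gas phase, raises the barrier, counted from the separated molecules, by 6.8 kcal/mol. For the overall step, the single points yield a -49.2 kcal/mol reaction energy at ωB97M-V/def2-TZVP//B3LYP-D3(BJ)/def2-SVP in the gas phase, in electronic energy, between the separate, relaxed molecules of the two sides.

The second single-point level brings a barrier of 10.4 kcal/mol at ωB97X-D/6-311+G(d,p)//B3LYP-D3(BJ)/def2-SVP in the gas phase, in electronic energy, above the separated molecules. Going from B3LYP-D3(BJ)/def2-SVP to ωB97X-D/6-311+G(d,p)//B3LYP-D3(BJ)/def2-SVP, in electronic energy in the gas phase, raises the barrier, counted from the separated molecules, by 9.6 kcal/mol. For the overall step, these single points yield a -47.0 kcal/mol reaction energy at ωB97X-D/6-311+G(d,p)//B3LYP-D3(BJ)/def2-SVP in the gas phase, in electronic energy, between the separate, relaxed molecules of the two sides.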